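A: In `c12c(N=C(/C2=N/OCCBr)c2[c:6](n(c3c2cccc3Br)C)[O-:1])cccc1.[CH3:5][Br:2]>>[CH3:5][O:1][c:6]1n(c2c(c1C1/C(=N/OCCBr)c3c(N=1)cccc3)cccc2Br)C.[Br-:2]` the bonds to make and break are O1-C5, which forms, and C5-Br2, which breaks. In the substrate O1 carries the negative charge and is bonded to C6; in the product O1 bears the methyl group from the bromomethane, and Br2 stands alone as bromide.

B: What class of step is that?

A: The change drawn is a displacement of halide from an alkyl halide by an aryloxide.

B: Then how high is its barrier? And is that one number, or does it depend on the kind of energy and on the zero of the count?

A: Several numbers belong to the one saddle point. Let me settle the terms: the zero is the separated molecules, in gas-phase electronic energy, save where noted. A neural network potential named OrbMol v2 produced both geometries and energies. On that footing this step has a 10.2 kcal/mol barrier in electronic energy above the separated molecules. The barrier rests on a single initial conformer.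

B: What happens when we go from electronic energy to free energy?

A: The barrier counted from the separate molecules grows by 12.6 kcal/mol when free energy (low modes treated after Grimme, 1 atm and 298 K) takes the place of electronic energy. The step then has a 22.8 kcal/mol barrier in free energy above the separate molecules.

B: What does "low modes" stand for in that phrase?

A: In the treatment after Grimme, each vibration's entropy lies between that of a harmonic oscillator and that of a free rotor, and the softer the vibration, the closer to the rotor, while zero-point energy and enthalpy stay harmonic.

B: Two molecules enter this step, the substrate and the bromomethane. What other zero is there beside the separated pair?

A: From the complex of both partners the electronic barrier is 6.9 kcal/mol higher than from the separate molecules. That count comes to a 17.1 kcal/mol barrier in electronic energy above the complex of both partners.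

B: And in free energy?

A: There the figure is an 18.9 kcal/mol barrier in free energy above the complex of the two partners. The potential was trained to match ωB97M-V/def2-TZVPD.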